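Take the reaction as drawn: `C[c:6]1[n:4][n:8][cH:5][n:3][n:10]1.N#CC[CH:11]=[CH2:9]>>C[C@@:6]12[N:4]=[N:8][C@@H:5]([N:3]=[N:10]1)[C@H:11](CC#N)[CH2:9]2`. On the ring, C6 carries the methyl group and C5 carries a hydrogen. Each of these two carbons has two ring nitrogens beside it: N4 and N10 at C6, N3 and N8 at C5. On the alkene, C9 is the plain methylene end, and C11 carries a methylene group that bears the cyano group.

What has to happen? Two bonds form, C6-C9 and C5-C11. C9-C11 drops to a single bond, and so do C6-N4, C6-N10, N3-C5 and N8-C5, while N4-N8 and N10-N3 rise to double bonds. As drawn, from left to right, this step is a Diels-Alder reaction of an azine with an alkene.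

How high is the barrier of this step? And what do you actually mean by "the barrier"? Does the number move with the kind of energy? Does it move with the level of theory? Let us begin with a convention. Energies are given in electronic energy at ωB97M-V/def2-TZVP//B3LYP-D3(BJ)/def2-SVP in the gas phase, unless something else is named, and a barrier is counted from the separated molecules. On that footing, the step has a 15.0 kcal/mol barrier in electronic energy above the separated molecules at ωB97M-V/def2-TZVP//B3LYP-D3(BJ)/def2-SVP in the gas phase.

Now walk through the kinds of energy, starting from that electronic energy. What do you get with the zero-point energy? The step stands at a 17.0 kcal/mol barrier in electronic energy with zero-point energy above the separated molecules at ωB97M-V/def2-TZVP//B3LYP-D3(BJ)/def2-SVP in the gas phase. Turn to enthalpy and you arrive at a 16.0 kcal/mol barrier in enthalpy above the separated molecules at ωB97M-V/def2-TZVP//B3LYP-D3(BJ)/def2-SVP in the gas phase. And free energy? Here you meet a 30.7 kcal/mol barrier in free energy (harmonic, 1 atm) above the separated molecules at ωB97M-V/def2-TZVP//B3LYP-D3(BJ)/def2-SVP in the gas phase. Treat the low modes differently and you have a 30.9 kcal/mol barrier in free energy (low modes after Grimme, 1 atm) above the separated molecules at ωB97M-V/def2-TZVP//B3LYP-D3(BJ)/def2-SVP in the gas phase.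

What is a standard state? It is the reference concentration at which each species enters a free energy, and for dissolved molecules that reference is a fixed molarity. Move to that reference and you find a 28.8 kcal/mol barrier in free energy (harmonic, 1 M) above the separated molecules at ωB97M-V/def2-TZVP//B3LYP-D3(BJ)/def2-SVP in the gas phase. The low-mode treatment at that same reference comes to a 29.1 kcal/mol barrier in free energy (low modes after Grimme, 1 M) above the separated molecules at ωB97M-V/def2-TZVP//B3LYP-D3(BJ)/def2-SVP in the gas phase.

Now keep the geometries and change the level. What does each one give? With the saddle point and the minima on both sides kept as optimised at B3LYP-D3(BJ)/def2-SVP, the barrier in electronic energy above the separated molecules in the gas phase comes to 11.0 kcal/mol at B3LYP-D3(BJ)/def2-SVP, 9.8 kcal/mol at B3LYP-D3(BJ)/6-31G(d), 14.3 kcal/mol at B3LYP-D3(BJ)/def2-TZVP, 14.0 kcal/mol at ωB97X-D/def2-SVP and 15.0 kcal/mol at ωB97M-V/def2-TZVP. Take the shifts one at a time. Going from B3LYP-D3(BJ)/def2-SVP to B3LYP-D3(BJ)/6-31G(d)//B3LYP-D3(BJ)/def2-SVP, in electronic energy in the gas phase, lowers the barrier, counted from the separated molecules, by 1.2 kcal/mol. Next, going from B3LYP-D3(BJ)/def2-SVP to B3LYP-D3(BJ)/def2-TZVP//B3LYP-D3(BJ)/def2-SVP, in electronic energy in the gas phase, raises the barrier, counted from the separated molecules, by 3.3 kcal/mol. And for the other functional, going from B3LYP-D3(BJ)/def2-SVP to ωB97X-D/def2-SVP//B3LYP-D3(BJ)/def2-SVP, in electronic energy in the gas phase, raises the barrier, counted from the separated molecules, by 3.1 kcal/mol.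

Last, what does a solvent continuum do to the barrier? In the first solvent, going from the gas phase to a conductor-like polarizable continuum model of acetonitrile at B3LYP-D3(BJ)/def2-SVP, in electronic energy, moves the barrier, counted from the separated molecules, by 0.8 kcal/mol, which counts as about the same, and going from the gas phase to the SMD (solvation model based on density) continuum model of acetonitrile at B3LYP-D3(BJ)/def2-SVP, in electronic energy, moves the barrier, counted from the separated molecules, by 0.6 kcal/mol, which counts as about the same. In the second solvent, going from the gas phase to a conductor-like polarizable continuum model of toluene at B3LYP-D3(BJ)/def2-SVP, in electronic energy, moves the barrier, counted from the separated molecules, by 0.4 kcal/mol, which counts as about the same, and going from the gas phase to the SMD (solvation model based on density) continuum model of toluene at B3LYP-D3(BJ)/def2-SVP, in electronic energy, raises the barrier, counted from the separated molecules, by 2.3 kcal/mol.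

Where does the step lead? The path shows a reaction energy in electronic energy between the minima at the two ends of the path at B3LYP-D3(BJ)/def2-SVP in the gas phase that comes to -17.0 kcal/mol. The path has a reaction energy in electronic energy between the minima at the two ends of the path at ωB97M-V/def2-TZVP//B3LYP-D3(BJ)/def2-SVP in the gas phase that comes to -21.8 kcal/mol.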